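In `C[N-:5][N+:9]#[C:3]C(F)(F)F.CS[C:7]#[CH:4]>>CS[c:7]1[c:3](C(F)(F)F)[n:9][n:5](C)[cH:4]1` the bonds to be made are C3-C7 and N5-C4, and no bond is broken outright: N9-N5, C3-N9 and C7-C4 remain links between the same atoms on both sides of the arrow. The step drawn here, read from left to right, is a 1,3-dipolar cycloaddition of a nitrile imine to an alkyne.

The nitrile imine `C[N-:5][N+:9]#[C:3]C(F)(F)F` reacts through a stretch of three atoms, N5, N9 and C3, and it carries two formal charges, minus on N5 and plus on N9, so the molecule as a whole is neutral. N5 bears a methyl group. N9 has no substituent of its own: its only neighbours are N5 and C3. C3 is joined to N9 by a triple bond as drawn, and its other substituent is the trifluoromethyl group.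

The alkyne `[CH:4]#[C:7]SC` brings in two carbons, C7 and C4, joined by a triple bond as drawn. Its two ends differ. C7 bears a sulfur atom, which in turn carries a methyl group, and C4 bears a hydrogen atom. This molecule has no formal charge.

The drawing also fixes which end meets which. C3, the carbon with the trifluoromethyl group, is paired with C7, the carbon with the sulfur substituent. N5, the methylated nitrogen, is paired with C4, the carbon with the hydrogen. Each new bond joins one atom of the nitrile imine to one atom of the alkyne.

The product `CS[c:7]1[cH:4][n:5](C)[n:9][c:3]1C(F)(F)F` is a neutral pyrazole, a ring of five atoms closed by C3-C7 and N5-C4, with no formal charges left. C3-N9 and C7-C4, triple as drawn in the reactants, are ring bonds in it, and the trifluoromethyl group and the sulfur substituent stand on neighbouring ring carbons.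

Counted from the separated molecules; in this class two molecules meet at the saddle point; all at B3LYP-D3(BJ)/def2-SVP, geometries and harmonic frequencies too, as ideal gases at 298.15 K and 1 atm each. The Gibbs free energy of activation is the electronic barrier plus the changes in zero-point energy and thermal enthalpy, plus the entropy term, which is minus the temperature times the change in entropy. This reaction's barrier: 3.1 kcal/mol in electronic energy, 17.0 kcal/mol in free energy; the correction is +13.9 kcal/mol. The entropy term alone comes to +13.6 kcal/mol: at the saddle point two molecules move as one unit, and free motion has turned into vibration. 108 reactions of the class are counted: their median correction is +12.3 kcal/mol, and four of five run from +11.3 kcal/mol to +13.9 kcal/mol; here it lies at the upper end of that range. Among these reactions a correction of +12.3 kcal/mol brought the electronic barrier to the one in free energy, within a margin of 1.6 kcal/mol, in at least four cases in five. 3.1 kcal/mol plus 12.3 kcal/mol makes 15.4 kcal/mol; computed: 17.0 kcal/mol; the gap, 1.6 kcal/mol, lies inside the margin.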